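Start with me at the reactant end of the path, where every bond is still as drawn. Here is the whole step, with labels on the reacting atoms: `[CH2:2]=[O+:6][O-:9].COC(=O)[C:3](F)=[CH2:4]>>COC(=O)[C@@:3]1(F)[O:9][O:6][CH2:2][CH2:4]1`. The step drawn here, read from left to right, is a 1,3-dipolar cycloaddition of a carbonyl oxide to an alkene.

Take the left-hand molecule. You have a chain of three atoms: C2, a methylene carbon, is double-bonded to O6, and O6 is single-bonded to O9. O6 carries the formal positive charge and O9 the formal negative charge. Now take the right-hand molecule. C3 and C4 are joined by a double bond. C4 is a methylene end, and C3 bears a fluorine atom and the ester group.

Read across the arrow with me. On the right, C2 is bonded to C4 and O9 is bonded to C3, so two bonds form: C2-C4 and O9-C3. C2-O6 drops to a single bond, and C4-C3 drops to a single bond. The right-hand side shows no formal charges. The ring drawn there has five members, and two of them are oxygen atoms bonded to each other. In the calculation the transition state has the exo shape, with the methoxycarbonyl group as the reference group on the alkene, and it is s-cis: the carbonyl oxygen on C3 stands on the same side of its bond to C3 as the double bond C4-C3.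

You need two conventions now. What follows is electronic energy at B3LYP-D3(BJ)/def2-SVP in the gas phase wherever nothing else is named, with each barrier counted from the complex of the two partners. For the bonds, by bond order is meant the Wiberg bond order in the IAO basis.

So how high is the barrier? In the calculation the climb comes out as a barrier of 1.8 kcal/mol in electronic energy above the complex of the two partners at B3LYP-D3(BJ)/def2-SVP in the gas phase. Beside it stands a barrier of 2.8 kcal/mol in electronic energy above the complex of the two partners at ωB97M-V/def2-TZVP//B3LYP-D3(BJ)/def2-SVP in the gas phase.

And where does the transition state lie? The transition state lies at 23% of the stretch of the path in which the bonds change.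

How far have the bond changes come there? Judged by how far the bond changes have come at the transition state, 17% on average (under 40% early, over 60% late), the transition state is early; the per cent of the stretch says where it lies on the way, which is another measure. Along the path the bonds change in one stage.

Keep your eye on C2-C4 and O9-C3, the two bonds that form. At 52% of the stretch of the path in which the bonds change the electronic energy at B3LYP-D3(BJ)/def2-SVP in the gas phase is 6.6 kcal/mol below the complex of the two partners, with C2-C4 at 1.94 Å (bond order 0.66), O9-C3 at 2.18 Å (0.41).

Now go on along the path and check the same pair of bonds. At 99% of that stretch the energy is -53.8 kcal/mol, with C2-C4 at 1.53 Å (bond order 0.99), O9-C3 at 1.52 Å (0.89). At 99% of that stretch the path is not yet at its end: the energy there lies 7.0 kcal/mol above the minimum at the product end of the path. The calculation gives the whole step a reaction energy of -60.8 kcal/mol in electronic energy between the minima at the two ends of the path at B3LYP-D3(BJ)/def2-SVP in the gas phase.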